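Look at the ring first. You have `COC(=O)C[C:6]1=[CH:9][CH:5]=[CH:3][C@:8]1(C)[CH:4]=O`, a five-membered carbon ring with two double bonds, one between C6 and C9 and one between C5 and C3. C8 is the one saturated ring carbon, and it carries a methyl group and the formyl carbon C4. What sits next to C8? On one side you find C3, which bears only hydrogen. On the other side you find C6, which bears a methylene arm ending in the methyl ester.

So what can move? The formyl carbon can leave C8 and settle on either neighbour. C4-C8 breaks on both paths, and the paths part at the bond that forms.

Take the shift onto the substituted carbon: `COC(=O)C[C:6]1=[CH:9][CH:5]=[CH:3][C@:8]1(C)[CH:4]=O>>COC(=O)C[C@@:6]1([CH:4]=O)[CH:9]=[CH:5][CH:3]=[C:8]1C`. Here C4-C6 forms. C8-C3 and C9-C5 rise to double bonds, while C6-C9 and C5-C3 drop to single bonds. In `COC(=O)C[C@@:6]1([CH:4]=O)[CH:9]=[CH:5][CH:3]=[C:8]1C` the carbon C6 holds both the arm and the formyl group, a quaternary ring carbon, and C8 keeps its methyl group.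

Now take the shift away from the group: `COC(=O)C[C:6]1=[CH:9][CH:5]=[CH:3][C@:8]1(C)[CH:4]=O>>COC(=O)C[C:6]1=[C:8](C)[C@@H:3]([CH:4]=O)[CH:5]=[CH:9]1`. Here C4-C3 forms. C8-C6 and C5-C9 rise to double bonds, while C3-C5 and C9-C6 drop to single bonds. In `COC(=O)C[C:6]1=[C:8](C)[C@@H:3]([CH:4]=O)[CH:5]=[CH:9]1` the carbon C3 holds a hydrogen and the formyl group, and the arm stays on C6, next to C8 with its methyl group. Count the atoms as you go: the ring stays five-membered in both products.

What would you say from these drawings alone? The forecaster reasoned that C3 would give the formyl group an open approach. The forecaster reasoned that the migrating group would run into the ester arm on its way to C6. It thought that a quaternary centre in a five-membered ring would bring a cost that should show already at the transition state. The forecaster argued that the product of the shift away from the group would keep a more substituted, better conjugated diene, and that this should pull its barrier down, but it was mistaken about the conjugation, which spans just the two ring double bonds in both products. The forecaster expected that the shift away from the group would have the lower barrier.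

Energies are given in electronic energy at ωB97M-V/def2-TZVP//B3LYP-D3(BJ)/def2-SVP in the gas phase, unless something else is named, and a barrier is counted from the reactant at its lowest located minimum. On the two barriers, the blind forecast that the shift away from the group path would have the lower barrier does not hold: the barrier in electronic energy above the reactant at its lowest located minimum at ωB97M-V/def2-TZVP//B3LYP-D3(BJ)/def2-SVP in the gas phase on the shift away from the group path, 15.1 kcal/mol, and that on the shift onto the substituted carbon path, 14.1 kcal/mol, are about the same.

Now walk up to the two transition states. By bond order is meant the Wiberg bond order in the IAO basis, by charge the IAO charge, at B3LYP-D3(BJ)/def2-SVP. How long are the bonds on the shift onto the substituted carbon? The optimised structure has C4-C6 at 1.87 Å and C4-C8 at 1.85 Å at the transition state of the shift onto the substituted carbon path. Turn to the shift away from the group, and the calculation shows C4-C3 at 1.84 Å and C4-C8 at 1.86 Å at the transition state of the shift away from the group path. At the transition state of the shift away from the group path, C4-C8 and C4-C3 are about equally far along. And where on the way does each saddle point stand? The transition state is central in both paths.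

How far apart are the two barriers, then? The barrier in electronic energy above the reactant at its lowest located minimum at ωB97M-V/def2-TZVP//B3LYP-D3(BJ)/def2-SVP in the gas phase of the shift onto the substituted carbon path and that of the shift away from the group path lie 0.9 kcal/mol apart, which counts as about the same. The shift onto the substituted carbon path and the shift away from the group path lie too close to name a winner.

What do the two saddle points share? Here the two paths are about the same in the C4-C8 distance, the charge on C4 and the charge on C8, all at the transition state. The place to look for a difference is the carbon that receives C4. On that atom the calculation has 0.00 e on C6 at the transition state of the shift onto the substituted carbon path, beside -0.15 e on C3 at the transition state of the shift away from the group path.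

Set the two products beside the reactant, and the reaction energy in electronic energy between the separate, relaxed molecules of the two sides at ωB97M-V/def2-TZVP//B3LYP-D3(BJ)/def2-SVP in the gas phase on the shift away from the group path, 0.2 kcal/mol, and that on the shift onto the substituted carbon path, -0.8 kcal/mol, are about the same. And how do the two barriers look with the method behind the geometries? The barrier in electronic energy above the reactant at its lowest located minimum at B3LYP-D3(BJ)/def2-SVP in the gas phase on the shift away from the group path, 14.6 kcal/mol, and that on the shift onto the substituted carbon path, 14.5 kcal/mol, are about the same.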